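The forecaster thought first of a methoxy group shifting along a short chain. The structures are `[H]/N=[C:6](\[N:7]=[C:8](C)C)[O:1]C` and `C[O:1][C:8](C)(C)[N:7]=[C:6]=N`. As drawn, O1 is bonded to C6 in the reactant and to C8 in the product, and N7 links these two carbons throughout. C8 carries two methyl groups on both sides of the arrow.

What would somebody conclude who sees only that? The forecaster reasoned that a shift through so small a ring should be costly. It reasoned further that one lone pair of the oxygen could reach toward the new carbon while the other stayed engaged with the old one, and that this should pull the barrier down. Against that, the forecaster argued that the cumulated product and the loss of the reactant's conjugation would push the barrier up again. On the geometry, the forecaster pictured the oxygen roughly midway between the two carbons. It expected both contacts to be stretched beyond an ordinary single bond. The forecaster thought the new bond would be the longer of the two, since the carbon receiving the oxygen would still be partly trigonal and shielded by its methyl groups. Bond making and bond breaking should then be about equally advanced, and the forecaster concluded that the transition state would be central.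

What has to be known before any of this can be weighed? To begin with, whether the shift is a single event: the path runs in one stage. At the saddle point the reacting atoms O1, C6, N7 and C8 form a ring of four atoms.

Next comes the question of where the oxygen stands in that ring. For the contact to the carbon that receives it, the optimised structure has a C8-O1 distance of 1.76 Å at the transition state, to be read beside a C8-O1 distance of 1.42 Å at the product end of the path. The blind forecast of 1.98 Å for C8-O1 at the transition state came out 0.22 Å too long. How long is the other contact? The same structure shows a C6-O1 distance of 1.56 Å, and the reference for it is a C6-O1 distance of 1.35 Å at the reactant end of the path. For this second distance, the blind forecast of 1.82 Å for C6-O1 at the transition state came out 0.26 Å too long.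

Distances alone do not tell how much bonding is left or already there. A definition is needed for that: by bond order is meant the Wiberg bond order in the IAO basis, by charge the IAO charge, at B3LYP-D3(BJ)/def2-SVP. With it, the saddle point has a C8-O1 bond order of 0.53 at the transition state and a C6-O1 bond order of 0.69. The two bonds through N7 can be asked about in the same way, and the calculation finds a C8-N7 bond order of 1.16 and a C6-N7 bond order of 1.39. How far along its own change is each of the two bonds to oxygen? C8-O1 has covered 55% of the way to its product bond order, and C6-O1 has covered 35% of the way to its product bond order. By this measure bond making is ahead of bond breaking, whereas the forecaster had expected the two to be about equally advanced. A single figure for both is also at hand: on average the two forming and breaking bonds stand at 45% of their change in bond order. As to the place of the saddle point along the path, the blind forecast that the transition state would be central holds: this is a central transition state.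

What remains is the height of the climb, and an energy means nothing until its convention is fixed: unless something else is named, an energy here is an electronic energy at ωB97M-V/def2-TZVP on geometries from B3LYP-D3(BJ)/def2-SVP in the gas phase, and a barrier is counted from the minimum at the reactant end of the path. Does the answer hang on the functional chosen? Keeping the structures of the saddle point and of the minima on both sides as B3LYP-D3(BJ)/def2-SVP gave them, the barrier in electronic energy above the minimum at the reactant end of the path in the gas phase is 49.8 kcal/mol at B3LYP-D3(BJ)/def2-SVP, 51.4 kcal/mol at M06-2X/def2-TZVP and 49.4 kcal/mol at ωB97M-V/def2-TZVP. The far end of the path lies at a reaction energy in electronic energy between the minima at the two ends of the path at ωB97M-V/def2-TZVP//B3LYP-D3(BJ)/def2-SVP in the gas phase that comes to 9.3 kcal/mol. The climb to the saddle point comes out as a barrier in electronic energy above the minimum at the reactant end of the path at ωB97M-V/def2-TZVP//B3LYP-D3(BJ)/def2-SVP in the gas phase that comes to 49.4 kcal/mol. The blind forecast of 34.0 kcal/mol for the barrier in electronic energy above the minimum at the reactant end of the path at ωB97M-V/def2-TZVP//B3LYP-D3(BJ)/def2-SVP in the gas phase came out 15.4 kcal/mol too low.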